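`C[Si](C)(C)O[C@H:8]([O:1][CH:7]=[CH2:3])[CH:9]=[CH2:6]>>C[Si](C)(C)O/[CH:8]=[CH:9]\[CH2:6][CH2:3][CH:7]=[O:1]`

`CC(C)(C)[C@H:8]([O:1][CH:7]=[CH2:3])[CH:9]=[CH2:6]>>CC(C)(C)/[CH:8]=[CH:9]\[CH2:6][CH2:3][CH:7]=[O:1]`

One class holds both reactions shown: taken from left to right as drawn, either one is a Claisen-type [3,3]-sigmatropic rearrangement of an allyl vinyl or allyl aryl ether, sulfide or amine.

One group is all that separates the two reactions: the trimethylsiloxy member has a trimethylsiloxy group on C8, and the tert-butyl member has a tert-butyl group there. The left-hand side of each reaction is an open-chain ether. Its oxygen, O1, links C8 to C7, and C7 is double-bonded to the end carbon C3. C8 also bears C9, which is double-bonded to the end carbon C6. The right-hand side of each reaction is an open-chain aldehyde, with O1 double-bonded to C7 at one end. Its chain reads C7, C3, C6, C9, C8, with a double bond between C9 and C8. The bond changes are alike for both members. C3-C6 is the new bond, a carbon-carbon single bond absent from the left-hand side, and O1-C8 is lost. C7-O1 rises to a double bond, and so does C8-C9. C3-C7 drops to a single bond, and so does C9-C6. The changed group sits on C8 on both sides, on an atom whose bonds change: the atom that gives up O1 and takes the double bond to C9.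

Reaction energies are ranked with their signs, the more negative being the lower, and not ranked at 1.0 kcal/mol or less apart; structures are not part of the comparison: reactants and products are those optimised at B3LYP-D3(BJ)/def2-SVP for both levels; the reaction energies compared are electronic ones, for the gas phase; for both members the reaction energy is taken between the reactant and the product, each at its lowest located minimum, right-hand side less left-hand side.

The trimethylsiloxy member has a reaction energy of -18.3 kcal/mol at B3LYP-D3(BJ)/def2-SVP, the tert-butyl member one of -14.1 kcal/mol; the trimethylsiloxy member's reaction energy is the lower of the two, by 4.2 kcal/mol.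

Taken at ωB97M-V/def2-TZVP, the reaction energy is -16.7 kcal/mol in the trimethylsiloxy member's case and -13.0 kcal/mol in the tert-butyl member's, so that the trimethylsiloxy member lies 3.7 kcal/mol lower.

Run the tert-butyl member's reaction forwards and the trimethylsiloxy member's backwards, on paper: the energy of that exchange is the tert-butyl member's reaction energy less the trimethylsiloxy member's.

As the level changes, the trimethylsiloxy member's reaction energy shifts by +1.6 kcal/mol, the tert-butyl member's by +1.1 kcal/mol; the difference reads +4.2 kcal/mol at B3LYP-D3(BJ)/def2-SVP and +3.7 kcal/mol at ωB97M-V/def2-TZVP and so changes by 0.5 kcal/mol.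

The count for this class covers 1,459 pairs built from 1,490 reactions: a pair's difference changes by a median of 0.7 kcal/mol, against 1.1 kcal/mol for a reaction energy alone, both as sizes; in eight pairs out of ten the change is 1.5 kcal/mol or less; for the 1,071 pairs that can be ranked at B3LYP-D3(BJ)/def2-SVP, the ranking at ωB97M-V/def2-TZVP is the same in 929, reversed in 1 and too close to call in 141; this pair is part of that count.

If the pair is a new one of this class, carry the difference at B3LYP-D3(BJ)/def2-SVP over unchanged; eight times out of ten the difference at ωB97M-V/def2-TZVP lies within 1.5 kcal/mol of that; the lower member stays the lower in 929 of 1,071 pairs that can be ranked; one reaction energy alone shifts by 1.1 kcal/mol in the median, more than the 0.7 kcal/mol of a difference but short of double; whether either level is right in itself, these counts do not say.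

This pair: a change of 0.5 kcal/mol in the difference, within the 1.5 kcal/mol that covers eight pairs in ten; the trimethylsiloxy member stays the lower member, at B3LYP-D3(BJ)/def2-SVP and at ωB97M-V/def2-TZVP.

How often such an estimate holds was counted on some computed cases of the class; for further cases it may hold less often.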